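How high is the barrier for this step, what does its transition state look like, and how far off was a forecast made from the drawing alone?

Let us begin with what the forecaster could see, and what not. It had the structures, the bonds that change and the setting of the calculation in front of it, and it had no computed number at all. So we start from the same place. The reaction as drawn is `[Br-:1].C[S@+:8](CC1CC1)[CH3:5]>>[Br:1][CH3:5].C[S:8]CC1CC1`. As drawn, from left to right, this step is a bimolecular nucleophilic substitution at an onium salt by an anion. Partner A is `[Br-:1]`, which bears Br1, and partner B is `C[S+:8]([CH3:5])CC1CC1`, which bears C5 and S8. In partner B, the sulfur S8 bears a formal positive charge and three carbon groups: the methyl carbon C5, a second methyl group and a cyclopropylmethyl group. Partner A is a single anion. On the right of the arrow stand two neutral molecules. Br1-C5 forms and C5-S8 breaks, and the other two groups stay on sulfur.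

Now follow the forecaster's thinking. The forecaster reasoned that methyl is the smallest alkyl group on sulfur. It argued that bromide should be a moderately good nucleophile in this medium. The forecaster judged the height of the climb from those two points, and it reasoned that the attraction between anion and cation would be partly quenched by the medium. It pictured the forming bond as still long at the transition state. The forecaster expected the breaking bond to be stretched only in part. It concluded that the transition state would be early.

Now we can open the calculation, beginning with the saddle point itself. The path has a single stage. The optimised structure has a single imaginary frequency of 439i cm-1 and an angle Br1-C5-S8 of 179° at the transition state.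

Take the bond that forms. The saddle point carries Br1-C5 at 2.44 Å at the transition state, set against Br1-C5 at 1.97 Å at the product end of the path. The blind forecast of 2.55 Å for Br1-C5 at the transition state proved 0.11 Å too long, which counts as a hit.

Next, take the bond that breaks. The path opens with C5-S8 at 1.81 Å at the reactant end of the path and the saddle point carries C5-S8 at 2.45 Å at the transition state. The forecast of 2.25 Å for C5-S8 proved 0.20 Å too short.

Lengths are one measure, and electron counts are another. In what comes next, by bond order is meant the Wiberg bond order in the IAO basis, by charge the IAO charge, at B3LYP-D3(BJ)/ma-def2-SVP (with p functions on hydrogen). The same structure has a Br1-C5 bond order of 0.51 at the transition state and a C5-S8 bond order of 0.40. Br1-C5 stands at 52% of its change in bond order. C5-S8 stands at 60% of its change in bond order. The two forming and breaking bonds have made 56% of their change in bond order on average, and the structure has a synchronicity of 0.93 at the transition state. The blind forecast that the transition state would be early does not hold: the transition state is central.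

What about the three reacting atoms, each at the reactant end and then at the saddle point? For bromine the calculation pairs a charge of -0.99 e on Br1 at the reactant end of the path with a charge of -0.59 e on Br1 at the transition state. For the methyl carbon the pair is a charge of -0.49 e on C5 at the reactant end of the path and a charge of -0.32 e on C5 at the transition state. For sulfur the pair is a charge of 0.73 e on S8 at the reactant end of the path and a charge of 0.27 e on S8 at the transition state.

Which pair of frontier orbitals stands closer? The gap from the HOMO of partner B to the LUMO of partner A at B3LYP-D3(BJ)/ma-def2-SVP (with p functions on hydrogen), 9.0 eV, is larger than the gap from the HOMO of partner A to the LUMO of partner B at B3LYP-D3(BJ)/ma-def2-SVP (with p functions on hydrogen), 6.0 eV.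

That leaves the energies, and one convention covers them: here the level is ωB97M-V/def2-TZVP//B3LYP-D3(BJ)/ma-def2-SVP (with p functions on hydrogen) in a conductor-like polarizable continuum model of acetonitrile, energies are told in free energy (harmonic, 1 M) and a barrier is measured from the separated molecules, save where something else is named; the geometries were optimised in that medium too. Start with what it costs to bring the partners into their saddle-point shapes. The electronic distortion energy of partner B at B3LYP-D3(BJ)/ma-def2-SVP (with p functions on hydrogen) in a conductor-like polarizable continuum model of acetonitrile, 35.8 kcal/mol, is larger than that of partner A, 0.0 kcal/mol. The 0.0 kcal/mol of electronic energy to distort partner A, the 35.8 kcal/mol of electronic energy to distort partner B and the electronic interaction energy of -14.7 kcal/mol between them add up to the barrier of 21.1 kcal/mol in electronic energy above the separated molecules at B3LYP-D3(BJ)/ma-def2-SVP (with p functions on hydrogen) in a conductor-like polarizable continuum model of acetonitrile.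

Between the two sides of the drawing stands a reaction energy of 4.6 kcal/mol at ωB97M-V/def2-TZVP//B3LYP-D3(BJ)/ma-def2-SVP (with p functions on hydrogen) in a conductor-like polarizable continuum model of acetonitrile, in free energy (harmonic, 1 M), between the separate, relaxed molecules of the two sides.

Last comes the height of the climb itself. Level after level on the same structures (the saddle point and the minima on both sides, from B3LYP-D3(BJ)/ma-def2-SVP (with p functions on hydrogen)), the barrier in free energy (harmonic, 1 M) above the separated molecules in a conductor-like polarizable continuum model of acetonitrile reads 23.9 kcal/mol at B3LYP-D3(BJ)/ma-def2-SVP (with p functions on hydrogen), 28.1 kcal/mol at M06-2X/def2-TZVP, 26.5 kcal/mol at PBE0-D3(BJ)/def2-TZVP, 30.4 kcal/mol at ωB97X-D/def2-TZVP and 28.6 kcal/mol at ωB97M-V/def2-TZVP. The blind forecast of 15.0 kcal/mol for the barrier in free energy (harmonic, 1 M) above the separated molecules at ωB97M-V/def2-TZVP//B3LYP-D3(BJ)/ma-def2-SVP (with p functions on hydrogen) in a conductor-like polarizable continuum model of acetonitrile proved 13.6 kcal/mol too low.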